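How far apart do the two calculated barriers of this step lie, and what do I allow for on a next step of its class?

Start with the groups at the reacting atoms in the reaction as drawn: `O=c1o[cH:2][cH:1][cH:9][cH:7]1.C[C:6](C)=[CH:8]C=O>>C[C:6]1(C)[C@H:7]2C(=O)O[C@H:2]([CH:1]=[CH:9]2)[C@@H:8]1C=O`. The step drawn here, read from left to right, is a Diels-Alder reaction of a 2-pyrone with an alkene. In the diene `O=c1[cH:7][cH:9][cH:1][cH:2]o1`, the ring atoms C2 and C7 are the two ends of the diene. C2 is bonded to the ring oxygen, and C7 is bonded to the carbon of the ring carbonyl group. C1 and C9 link these two ends, and each bears one hydrogen. In the alkene `C[C:6](C)=[CH:8]C=O`, C6 bears two methyl groups, while C8 bears one hydrogen and a formyl group. Two bonds form: C7-C6 and C2-C8. C6-C8 drops to a single bond. Inside the pyrone ring, C7-C9 and C1-C2 drop to single bonds, and C9-C1 rises to a double bond. New in the product is the all-carbon ring through C2, C1, C9, C7, C6 and C8, in which C6 now bears two methyl groups, C7 and C8, and C8 now bears C2, C6, one hydrogen and the formyl group.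

Gas phase, electronic energies, barriers from the separated molecules; the geometries come from B3LYP-D3(BJ)/def2-SVP. Between B3LYP/def2-SVP and B3LYP-D3(BJ)/def2-SVP this step's barrier moves by -13.2 kcal/mol: from 29.7 kcal/mol to 16.5 kcal/mol. For that change the class's median is -12.4 kcal/mol over 180 steps computed alike; eight of ten lie between -13.5 kcal/mol and -11.0 kcal/mol; this step lies inside that span. The rule to carry over to a next step of this class computed alike: barrier at B3LYP/def2-SVP plus the class's median gives the barrier at B3LYP-D3(BJ)/def2-SVP, within 1.4 kcal/mol for eight of ten or more of the steps counted. On this step itself the barrier at B3LYP/def2-SVP lies 13.2 kcal/mol from the one at B3LYP-D3(BJ)/def2-SVP; the median added brings it to 17.3 kcal/mol, 0.8 kcal/mol away: within the allowance. This step is not among the 180 steps counted.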